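`C[C:8](O)=[O:3].[H]/[N:2]=[C:4](/C)N`

Let us draw the ring in which the bonds change: C8, O3, C4 and N2, four reacting atoms closing on one another at the saddle point. On the left of the board we have acetic acid, `C[C:8](O)=[O:3]`, where C8 carries a methyl group, a hydroxyl group and the doubly bonded O3. Beside it stands the amidine `[H]/[N:2]=[C:4](/C)N`, where C4 carries a methyl group, an amino group and the doubly bonded N2, which itself bears one hydrogen.

Now we bring the two double bonds side by side, head to tail. C8-N2 forms and O3-C4 forms. C8-O3 drops to a single bond, and C4-N2 drops to a single bond. What we get is `C[C@@:8]1(O)[O:3][C@@:4](C)(N)[NH:2]1`, a four-membered ring of two carbons, one oxygen and one nitrogen. Both ring carbons are now bonded to four neighbours each, and the hydrogen stays on N2 throughout.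

That is all the drawing tells us. What remains open is the height of the saddle point. How high is the barrier where the geometries were optimised? And what do we read when we take those same optimised structures to the other levels as single points?

Before any energy goes on the board, we fix our convention: the level is B3LYP-D3(BJ)/def2-SVP in the gas phase and the energies are given in electronic energy, unless something else is named; a barrier is counted from the separated molecules.

We take the levels one after another, and the calculations tell us that, keeping the structures of the saddle point and of the minima on both sides as B3LYP-D3(BJ)/def2-SVP gave them, the barrier in electronic energy above the separated molecules in the gas phase is 35.4 kcal/mol at B3LYP-D3(BJ)/def2-SVP, 41.0 kcal/mol at B3LYP/def2-SVP, 37.7 kcal/mol at M06-2X/def2-TZVP and 36.1 kcal/mol at ωB97M-V/def2-TZVP.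

Next we set each of the three against the geometry's own level, in the same order. For the first of them, going from B3LYP-D3(BJ)/def2-SVP to B3LYP/def2-SVP//B3LYP-D3(BJ)/def2-SVP, in electronic energy in the gas phase, raises the barrier, counted from the separated molecules, by 5.6 kcal/mol. For the second, going from B3LYP-D3(BJ)/def2-SVP to M06-2X/def2-TZVP//B3LYP-D3(BJ)/def2-SVP, in electronic energy in the gas phase, raises the barrier, counted from the separated molecules, by 2.3 kcal/mol. And for the third, going from B3LYP-D3(BJ)/def2-SVP to ωB97M-V/def2-TZVP//B3LYP-D3(BJ)/def2-SVP, in electronic energy in the gas phase, moves the barrier, counted from the separated molecules, by 0.6 kcal/mol, which counts as about the same.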